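Two bonded carbons, each bearing a heteroatom, are the reacting carbons of the step as drawn: `C[NH:4][CH:9](C)[C:5](N)(N)[OH:2]>>C[NH:4][C:5](N)(N)[CH:9](C)[OH:2]`. A class here gathers steps in which the same bonds change; in this step a carbon-nitrogen bond forms, a carbon-oxygen bond forms, a carbon-nitrogen bond breaks and a carbon-oxygen bond breaks; its fellow members are steps that start from one molecule, from two public data sets, recomputed here. For the class it counts which bonds change and which of them share an atom, nothing else in the molecule; no member has more than 10 non-hydrogen atoms.

The reactant is a neutral open chain with no ring and no formal charge on any atom. C9 bears a hydrogen, a methyl group and the nitrogen N4, and N4 in turn carries a methyl group and one hydrogen of its own. Its neighbour C5 bears two amino groups and the hydroxyl oxygen O2, which makes three bonds to heteroatoms and none to hydrogen; the fourth bond of C5 is the one to C9. The four reacting atoms are C5, C9, N4 and O2, with the nitrogen on one carbon of the pair and the oxygen on the other. The bond C5-O2 breaks and the bond C9-N4 breaks, while C5-N4 forms and C9-O2 forms. At the saddle point the reacting atoms form a ring of four atoms. In the product, C5 bears three nitrogens, the two amino groups and the methylamino nitrogen N4, and C9 bears the hydroxyl oxygen O2 beside its hydrogen and its methyl group.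

Counted from the minimum at the reactant end of the path: electronic energies, gas phase, geometries from B3LYP-D3(BJ)/def2-SVP throughout. This step's barrier is 85.4 kcal/mol at B3LYP/def2-SVP and 84.8 kcal/mol at B3LYP-D3(BJ)/def2-SVP: it moves by -0.6 kcal/mol. Over 107 steps of the class, computed alike, that change has a median of -0.2 kcal/mol; its middle eight tenths run from -0.8 kcal/mol to +0.3 kcal/mol: this step lies inside that span. Between B3LYP/def2-SVP and B3LYP-D3(BJ)/def2-SVP the class's median move is small, -0.2 kcal/mol: on a next step of this class computed alike it is the allowance that counts: 0.6 kcal/mol around the barrier at B3LYP/def2-SVP with the median added, as in eight of ten or more of these steps. This step's own two misses: 0.6 kcal/mol with nothing added, 0.4 kcal/mol with the median added (85.2 kcal/mol against 84.8 kcal/mol); the second is within the allowance. This step belongs to the 107 steps counted.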